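A forecaster working on this case could see the drawn structures and the list of bonds that change; every computed number stayed out of its sight. The step as drawn is `C[Si](C)(C)[C:1]1=[C:4](C(F)(F)F)[CH2:6][C:5](=[O:3])[CH2:8]1>>C[Si](C)(C)[C:1]([C:4](C(F)(F)F)=[CH2:6])=[CH2:8].[C-:5]#[O+:3]`. As drawn, from left to right, this step is a cheletropic loss of carbon monoxide from a cyclic ketone to a diene. The reactant is a five-membered cyclic ketone. Its carbonyl carbon C5 is bonded to C6 and C8, and the ring double bond joins C1 to C4. A trimethylsilyl group stands on C1 and a trifluoromethyl group on C4. Reading across the arrow, C6-C5 and C8-C5 break, C5 leaves with O3 as carbon monoxide, C5-O3 rises to a triple bond, C6-C4 and C1-C8 rise to double bonds, and C4-C1 drops to a single bond.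

From these structures the forecaster reasoned that breaking two carbon-carbon single bonds at once would be demanding. The forecaster thought that the gain from making carbon monoxide and a conjugated diene would be small in electronic terms. The forecaster expected the trimethylsilyl group to lower the barrier slightly by stabilising the developing methylene end at C8. The forecaster mistakenly thought that the trifluoromethyl group should resist the build-up of electron density at C6, though as an electron acceptor it would tend to stabilise such a build-up, and on that premise concluded that the two effects would roughly cancel. The forecaster expected a slightly asymmetric transition state because the two ends differ, with C8-C5 a little longer than C6-C5. The forecaster reasoned that both bonds would be stretched considerably, since the diene conjugation should develop only after considerable cleavage. The forecaster concluded that this geometry would make the transition state central, midway between the two ends.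

The geometry comes first. The path starts from a C6-C5 distance of 1.53 Å at the reactant end of the path and a C8-C5 distance of 1.53 Å. The saddle point, with a single imaginary frequency of 473i cm-1, has a C6-C5 distance of 2.13 Å at the transition state; the forecast of 2.15 Å for C6-C5 was 0.02 Å too long, which counts as a hit. The optimised structure also shows a C8-C5 distance of 2.14 Å. The forecast of 2.22 Å for C8-C5 was 0.08 Å too long, which counts as a hit.

How far the bonding has changed at this geometry is the next question. By bond order is meant the Wiberg bond order in the IAO basis, by charge the IAO charge, at B3LYP-D3(BJ)/def2-SVP. The two bonds to the carbonyl carbon carry a bond order of 0.39 for C6-C5 at the transition state and a bond order of 0.39 for C8-C5. Within the carbon chain that becomes the diene, the saddle point has a bond order of 1.41 for C6-C4, a bond order of 1.44 for C1-C8 and a bond order of 1.35 for C4-C1. The carbon monoxide unit on its way out has a bond order of 2.28 for C5-O3. For the carbonyl carbon itself, the calculation pairs a charge of 0.39 e on C5 at the reactant end of the path with a charge of 0.22 e on C5 at the transition state.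

The path runs in one stage, and along the path C8-C5 and C6-C5 change together. C6-C5 makes up 51% of the stretching of the two breaking bonds in the imaginary mode, and C8-C5 makes up 49% of the stretching of the two breaking bonds in the imaginary mode. The computed structure has a synchronicity of 0.99 at the transition state, and at the transition state, C8-C5 and C6-C5 are about equally far along. C6-C5 has covered 59% of the way to its product bond order at the transition state, and C8-C5 has covered 60% of the way to its product bond order. On average the two breaking bonds stand at 59% of their change in bond order. Concerning the position of the saddle point along the path, the blind forecast that the transition state would be central holds: this is a central transition state.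

What remains is the energy of the step. Energies are given in free energy (harmonic, 1 M) at ωB97M-V/def2-TZVP//B3LYP-D3(BJ)/def2-SVP in the gas phase, unless something else is named, and a barrier is counted from the reactant at its lowest located minimum. The overall step carries a reaction energy of 15.0 kcal/mol in free energy (harmonic, 1 M) between the separate, relaxed molecules of the two sides at ωB97M-V/def2-TZVP//B3LYP-D3(BJ)/def2-SVP in the gas phase. Crossing the saddle point takes a barrier of 55.0 kcal/mol in free energy (harmonic, 1 M) above the reactant at its lowest located minimum at ωB97M-V/def2-TZVP//B3LYP-D3(BJ)/def2-SVP in the gas phase. The blind forecast of 47.0 kcal/mol for the barrier in free energy (harmonic, 1 M) above the reactant at its lowest located minimum at ωB97M-V/def2-TZVP//B3LYP-D3(BJ)/def2-SVP in the gas phase was 8.0 kcal/mol too low.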